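Good morning, everyone. Let us begin at the reactant end of the path, with the left side of this drawing in front of you: `[CH2:7]=[S+:3][O-:2].C/[CH:9]=[CH:4]\c1cccc([N+](=O)[O-])c1>>C[C@H:9]1[CH2:7][S:3][O:2][C@H:4]1c1cccc([N+](=O)[O-])c1`. As drawn, from left to right, this step is a 1,3-dipolar cycloaddition of a sulfine (a thiocarbonyl oxide) to an alkene.

Read the labels with me. The sulfine `[CH2:7]=[S+:3][O-:2]` is a chain of three heavy atoms: C7 carries two hydrogens and is doubly bonded to S3, and S3 is bonded to O2. S3 bears a formal plus charge and O2 a formal minus charge. The alkene `C/[CH:9]=[CH:4]\c1cccc([N+](=O)[O-])c1` has its double bond between C9 and C4. C9 carries a methyl group, and C4 carries a benzene ring with a nitro group in the meta position. As drawn, these two substituents stand cis across the double bond.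

Now cross the arrow with your eye. C7-C9 forms, and O2-C4 forms. C7-S3 drops to a single bond, and C9-C4 drops to a single bond. On the right you find a ring of five atoms, running C9, C7, S3, O2, C4 and back to C9. The methyl group stays on C9, and the nitrophenyl group stays on C4.

The calculated transition state has the exo shape, and its reacting atoms form a ring of five atoms.

You need two conventions, and then we walk the path. For everything that comes, the level is B3LYP-D3(BJ)/def2-SVP in the gas phase and the energies are given in electronic energy, unless something else is named; a barrier is counted from the complex of the two partners. The bond orders are of Wiberg's kind, in the IAO basis.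

Where does the transition state lie? The transition state comes at 35% of the stretch of the path in which the bonds change, and judged by how far the bond changes have come, the transition state is early. Keep your eye on C7-C9 and O2-C4: at 35% of the stretch of the path in which the bonds change the electronic energy at B3LYP-D3(BJ)/def2-SVP in the gas phase is 18.3 kcal/mol above the complex of the two partners, with C7-C9 at 2.12 Å (bond order 0.43), O2-C4 at 2.42 Å (0.23).

How high is the climb? The calculation finds a barrier in electronic energy above the complex of the two partners at B3LYP-D3(BJ)/def2-SVP in the gas phase that comes to 18.3 kcal/mol. Beside it stands a barrier in electronic energy above the complex of the two partners at ωB97M-V/def2-TZVP//B3LYP-D3(BJ)/def2-SVP in the gas phase that comes to 26.0 kcal/mol.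

Which of the two new bonds has come further at the transition state? C7-C9 is further along than O2-C4 at the transition state. Do they change together, or one after the other? Along the path C7-C9 changes before O2-C4. Where is each of them half changed? C7-C9 is half changed at 38% of the stretch of the path in which the bonds change, and O2-C4 is half changed at 62% of that stretch. Along the path the bonds change in one stage.

Now turn to C7-C9 and O2-C4 once more: at 99% of the stretch of the path in which the bonds change the electronic energy at B3LYP-D3(BJ)/def2-SVP in the gas phase is 23.4 kcal/mol below the complex of the two partners, with C7-C9 at 1.54 Å (bond order 0.99), O2-C4 at 1.59 Å (0.87). Note that the point at 99% of that stretch is not the path's end: its energy stands 11.6 kcal/mol above the minimum at the product end of the path. The calculation gives a reaction energy in electronic energy between the minima at the two ends of the path at B3LYP-D3(BJ)/def2-SVP in the gas phase that comes to -35.0 kcal/mol. Oxidised sulfur needs a larger basis than def2-SVP. On the same geometries the more reliable ωB97M-V/def2-TZVP gives this step a reaction energy of -30.5 kcal/mol.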